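Start with what sits at the reacting atoms in `[CH2:8]=[S+:4][O-:7].C[C:2]#[C:6]c1cccc(C#N)c1>>C[C:2]1=[C:6](c2cccc(C#N)c2)[O:7][S:4][CH2:8]1`: C2 carries a methyl group, C6 carries a phenyl ring with a cyano group meta to the alkyne, and C8 is a methylene end with two hydrogens on it. The step drawn here, read from left to right, is a 1,3-dipolar cycloaddition of a sulfine (a thiocarbonyl oxide) to an alkyne.

The sulfine `[CH2:8]=[S+:4][O-:7]` is a three-atom chain: C8, S4, O7. C8 is double-bonded to S4, S4 has the formal plus charge, O7 has the formal minus charge and sits at the end of the chain, and S4 carries nothing beyond its two neighbours. The alkyne `C[C:2]#[C:6]c1cccc(C#N)c1` is internal: C2 and C6 share the triple bond, neither has a hydrogen, and each has one substituent. The two alkyne ends differ as drawn, methyl on C2 and the aryl ring on C6. The cyano group lies out on the ring, away from the reacting atoms, and is drawn the same on both sides of the arrow.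

As drawn, the methylene end pairs with the methyl-bearing carbon and the oxygen end with the aryl-bearing carbon. Two bonds form: C8-C2 and O7-C6. C8-S4 drops to a single bond. C2-C6, a triple bond in the alkyne, is drawn as a double bond in the product. S4-O7 is drawn single on both sides. At the saddle point the reacting atoms form a ring of five atoms.

The product `C[C:2]1=[C:6](c2cccc(C#N)c2)[O:7][S:4][CH2:8]1` has a new five-membered ring holding one oxygen and one sulfur, with the formal charges gone. Methyl and aryl sit on the ring double bond, and C8 is a ring methylene between S4 and C2.

Electronic energies in the gas phase, barriers from the separated molecules; both levels on geometries from B3LYP-D3(BJ)/def2-SVP. From B3LYP-D3(BJ)/def2-SVP to B3LYP-D3(BJ)/def2-TZVP this step's barrier goes from 12.6 kcal/mol to 18.5 kcal/mol: by +5.9 kcal/mol. In its class, 511 steps computed alike, the same change comes to +8.2 kcal/mol in the median and to between +6.9 kcal/mol and +9.8 kcal/mol in eight of ten: this step lies under the lower end of that span. The barrier at B3LYP-D3(BJ)/def2-SVP with the class's median added came within 1.6 kcal/mol of the barrier at B3LYP-D3(BJ)/def2-TZVP in eight of ten or more of these steps: allow for as much on a next step of the class. For this step the sum did not come within the allowance: 20.8 kcal/mol, 2.3 kcal/mol from its barrier at B3LYP-D3(BJ)/def2-TZVP.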